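`COC(=O)O[C:6](/[CH:5]=[CH:2]/COC[CH:9]=[CH2:8])=[CH2:4]`

Look at the drawn structure before anything else. C6 carries a methyl carbonate group through an oxygen, and it is doubly bonded to the methylene end C4. Its other neighbour, C5, is doubly bonded to C2. From C2 a tether runs through a methylene, an ether oxygen and a second methylene to C9, and C9 is doubly bonded to the terminal carbon C8.

Here is the step as drawn: `COC(=O)O[C:6](/[CH:5]=[CH:2]/COC[CH:9]=[CH2:8])=[CH2:4]>>COC(=O)O[C:6]1=[CH:5][C@@H:2]2COC[C@H:9]2[CH2:8][CH2:4]1`.

As drawn, from left to right, this step is an intramolecular Diels-Alder reaction.

Which bonds must form? C2-C9 forms and C4-C8 forms, so two new bonds appear in the same step. What do they close? In the drawn product they close a six-membered carbon ring, and the tether makes a five-membered ring with one oxygen, fused to it. In that product C5-C6 rises to a double bond, while C2-C5, C6-C4 and C9-C8 each drop to a single bond. The carbonate group stays on C6.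

The saddle point and the minima on both sides were optimised at B3LYP-D3(BJ)/def2-SVP, in the gas phase, and every other level here is a single point on those geometries. At the saddle point the ring fusion is trans. So you have two questions. How high is the barrier at the geometry's own level? And what does each of the other levels give?

One convention comes in here: unless something else is named, an energy here is an electronic energy at B3LYP-D3(BJ)/def2-SVP in the gas phase and a barrier is counted from the reactant at its lowest located minimum. For the geometry's own level, the calculation gives a 21.7 kcal/mol barrier at B3LYP-D3(BJ)/def2-SVP in the gas phase, in electronic energy, above the reactant at its lowest located minimum.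

What about the single points? The list opens with a 25.5 kcal/mol barrier at B3LYP/6-31G(d)//B3LYP-D3(BJ)/def2-SVP in the gas phase, in electronic energy, above the reactant at its lowest located minimum. Next you read a 23.5 kcal/mol barrier at B3LYP-D3(BJ)/def2-TZVP//B3LYP-D3(BJ)/def2-SVP in the gas phase, in electronic energy, above the reactant at its lowest located minimum. The third entry is a 23.1 kcal/mol barrier at M06-2X/6-31G(d)//B3LYP-D3(BJ)/def2-SVP in the gas phase, in electronic energy, above the reactant at its lowest located minimum. Then comes a 24.8 kcal/mol barrier at ωB97X-D/def2-SVP//B3LYP-D3(BJ)/def2-SVP in the gas phase, in electronic energy, above the reactant at its lowest located minimum. The list closes with a 26.9 kcal/mol barrier at ωB97X-D/def2-TZVP//B3LYP-D3(BJ)/def2-SVP in the gas phase, in electronic energy, above the reactant at its lowest located minimum.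

Now the reaction energies, taken in the same order. You begin with a -34.1 kcal/mol reaction energy at B3LYP-D3(BJ)/def2-SVP in the gas phase, in electronic energy, between the reactant and the product, each at its lowest located minimum. The first single point gives a -32.9 kcal/mol reaction energy at B3LYP/6-31G(d)//B3LYP-D3(BJ)/def2-SVP in the gas phase, in electronic energy, between the reactant and the product, each at its lowest located minimum. The second gives a -29.0 kcal/mol reaction energy at B3LYP-D3(BJ)/def2-TZVP//B3LYP-D3(BJ)/def2-SVP in the gas phase, in electronic energy, between the reactant and the product, each at its lowest located minimum. For the third you have a -40.3 kcal/mol reaction energy at M06-2X/6-31G(d)//B3LYP-D3(BJ)/def2-SVP in the gas phase, in electronic energy, between the reactant and the product, each at its lowest located minimum. The fourth brings a -43.0 kcal/mol reaction energy at ωB97X-D/def2-SVP//B3LYP-D3(BJ)/def2-SVP in the gas phase, in electronic energy, between the reactant and the product, each at its lowest located minimum. The fifth brings a -37.8 kcal/mol reaction energy at ωB97X-D/def2-TZVP//B3LYP-D3(BJ)/def2-SVP in the gas phase, in electronic energy, between the reactant and the product, each at its lowest located minimum.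

How far does each barrier lie from the one at the geometry's own level? Go through the levels once more. Going from B3LYP-D3(BJ)/def2-SVP to B3LYP/6-31G(d)//B3LYP-D3(BJ)/def2-SVP, in electronic energy in the gas phase, raises the barrier, counted from the reactant at its lowest located minimum, by 3.8 kcal/mol. Next, going from B3LYP-D3(BJ)/def2-SVP to B3LYP-D3(BJ)/def2-TZVP//B3LYP-D3(BJ)/def2-SVP, in electronic energy in the gas phase, raises the barrier, counted from the reactant at its lowest located minimum, by 1.8 kcal/mol. For the third single point, going from B3LYP-D3(BJ)/def2-SVP to M06-2X/6-31G(d)//B3LYP-D3(BJ)/def2-SVP, in electronic energy in the gas phase, raises the barrier, counted from the reactant at its lowest located minimum, by 1.4 kcal/mol. For the fourth, going from B3LYP-D3(BJ)/def2-SVP to ωB97X-D/def2-SVP//B3LYP-D3(BJ)/def2-SVP, in electronic energy in the gas phase, raises the barrier, counted from the reactant at its lowest located minimum, by 3.1 kcal/mol. And for the fifth, going from B3LYP-D3(BJ)/def2-SVP to ωB97X-D/def2-TZVP//B3LYP-D3(BJ)/def2-SVP, in electronic energy in the gas phase, raises the barrier, counted from the reactant at its lowest located minimum, by 5.2 kcal/mol.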